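`C[C:4](=[O:8])[C@@H:7](c1ccco1)[SiH:5](C)C>>C/[C:4]([O:8][SiH:5](C)C)=[CH:7]\c1ccco1`

`C[C:4](=[O:8])[C@H:7](c1ccccn1)[SiH:5](C)C>>C/[C:4]([O:8][SiH:5](C)C)=[CH:7]\c1ccccn1`

The two reactions shown share their class: either one, taken from left to right as drawn, is a 1,3-shift of a silyl group from carbon to oxygen.

Both reactions share the same reacting core: the atoms C4, O8, C7 and Si5, with a methyl group on C4 and, on Si5, two methyl groups and a hydrogen. In the 2-furyl member and the 2-pyridyl member alike, the left-hand side is a single molecule, a ketone. Its carbonyl carbon C4 holds O8 by a double bond and is joined to C7, and C7 bears a hydrogen, the ring and the dimethylsilyl group through Si5. The right-hand side is again a single molecule, a silyl enol ether made up of the same atoms. The new bond is Si5-O8, and Si5-C7 is lost. C7-C4 rises to a double bond, and C4-O8 drops to a single bond. The one group that is changed is the ring. The 2-furyl member carries a five-membered ring containing one oxygen, attached through the carbon next to that oxygen. The 2-pyridyl member carries a six-membered ring containing one nitrogen, attached through the carbon next to that nitrogen. On each side this group sits directly on C7, an atom whose bonds change.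

Reactants and products keep the structures optimised at B3LYP-D3(BJ)/def2-SVP, where their harmonic frequencies are computed as well; which member has the lower, that is the more negative, reaction energy is said only for differences above 1.0 kcal/mol; the level B3LYP-D3(BJ)/def2-SVP and the gas phase are common to the four reaction energies; right-hand side less left-hand side, taken between the reactant and the product, each at its lowest located minimum: that is either member's reaction energy; a molecule's zero-point-corrected energy takes in, beside the electronic energy, the energy that its harmonic vibrations keep at absolute zero.

The 2-furyl member's reaction energy in electronic energy amounts to -11.2 kcal/mol, the 2-pyridyl member's to -9.7 kcal/mol; the 2-furyl member's reaction energy is the lower of the two, by 1.5 kcal/mol.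

In the zero-point-corrected energy, -10.9 kcal/mol is computed as the reaction energy of the 2-furyl member, -9.5 kcal/mol as that of the 2-pyridyl member: the 2-furyl member is lower in reaction energy by 1.4 kcal/mol.

The 2-pyridyl member's reaction energy less the 2-furyl member's equals the energy of an exchange on paper, in which the 2-pyridyl member's reaction runs forwards and the 2-furyl member's backwards.

The step from electronic energy to the zero-point-corrected energy changes the reaction energy of the 2-furyl member by +0.3 kcal/mol and that of the 2-pyridyl member by +0.2 kcal/mol; the difference between the two changes by 0.1 kcal/mol, from +1.5 kcal/mol to +1.4 kcal/mol.

Within the class (196 counted pairs from 185 reactions), one reaction energy shifts by 0.2 kcal/mol and a pair's difference by 0.2 kcal/mol (median sizes); in eight pairs out of ten the difference changes by 0.4 kcal/mol at most; 145 pairs can be ranked in electronic energy, and in the zero-point-corrected energy the ranking is unchanged in 143, reversed in none and lost, as too close, in 2; this pair is part of that count.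

For a pair of the class that was not counted, carry the difference in electronic energy over unchanged; eight times out of ten the difference in the zero-point-corrected energy lies within 0.4 kcal/mol of that; the ranking is kept in 143 of 145 ranked pairs; here the difference is no steadier than a single reaction energy, whose median shift is 0.2 kcal/mol against 0.2 kcal/mol; the accuracy of the harmonic treatment is not what these counts test.

This pair: a change of 0.1 kcal/mol in the difference, within the 0.4 kcal/mol that covers eight pairs in ten; in electronic energy as in the zero-point-corrected energy, the lower reaction energy belongs to the 2-furyl member.

How often such an estimate holds was counted on some computed cases of the class; for further cases it may hold less often.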